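Let us stand at the reactant end of the path, with every bond still as drawn. On the board we have `C[c:7]1o[n:9][c:3](O)[c:2]1C`, a ring of five atoms. Going round it from C7 we meet the ring oxygen, then N9, then C3, then C2, and back to C7. C7 carries a methyl group, C2 carries another, and C3 carries the hydroxyl group. The product is `C[C:7]12O[N:9]1[C:3](O)=[C:2]2C`. In it C7 is bonded to N9 as well as to the oxygen, so a ring of three atoms, made of C7, the oxygen and N9, now shares an edge with a ring of four atoms, made of C7, N9, C3 and C2.

What has to happen for that? C7-N9 forms; that is the one bond that is new in the drawing. Around it the double bonds are redrawn. C7-C2 drops to a single bond. C3-C2 rises to a double bond. C3-N9 drops to a single bond. The bond between nitrogen and oxygen is drawn single on both sides, and so is the bond from C7 to oxygen.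

So we write our questions in the corner of the board. How long is the contact across the ring when the energy is at its top? Where in the course of the bond changes does the transition state lie? How high is the climb? And what does the molecule look like beyond the top, toward the bicyclic product?

Two conventions go up now, so that we can read what comes. For anything we say about bonding, the bond orders are of Wiberg's kind, in the IAO basis. For anything we say about heights, energies are given in electronic energy at B3LYP-D3(BJ)/def2-SVP in the gas phase, unless something else is named, and a barrier is counted from the minimum at the reactant end of the path.

Now we walk. We keep our eyes on the pair C7 and N9, which sit on either side of the ring oxygen. The calculation finds that 21% into the stretch of the path in which the bonds change, the electronic energy at B3LYP-D3(BJ)/def2-SVP in the gas phase stands at 93.4 kcal/mol above the minimum at the reactant end of the path; C7-N9 is 1.88 Å long (bond order 0.39). As for our question on the place of the saddle point, the transition state comes at 21% of the stretch of the path in which the bonds change. Going by the calculation, judged by how far the bond changes have come, the transition state is early.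

That gives us the climb itself. For the step the calculation yields a 93.4 kcal/mol barrier in electronic energy above the minimum at the reactant end of the path at B3LYP-D3(BJ)/def2-SVP in the gas phase. On the same geometries, the second method yields an 89.7 kcal/mol barrier in electronic energy above the minimum at the reactant end of the path at ωB97M-V/def2-TZVP//B3LYP-D3(BJ)/def2-SVP in the gas phase.

Does the path pause anywhere on its way? According to the calculation, the path runs in one stage.

We go on past the top and ask how the new bond is doing. By the calculation's count, C7-N9 is half changed at 34% of the stretch of the path in which the bonds change.

One look remains, nearer the product end, where the three atoms C7, oxygen and N9 are closing up into their small ring. What are the distance and the energy there? The calculation finds that 71% into the stretch of the path in which the bonds change, the electronic energy at B3LYP-D3(BJ)/def2-SVP in the gas phase stands at 83.3 kcal/mol above the minimum at the reactant end of the path; C7-N9 is 1.65 Å long (bond order 0.78).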